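The bonds to be made and broken are read off `COC(=O)C[C@H:3](C(C)C)[C:7](=O)[N:8]=[N+:9]=[N-:5]>>COC(=O)C[C@H:3](C(C)C)[N:8]=[C:7]=O.[N:9]#[N:5]`: C3-N8 forms, C3-C7 breaks and N8-N9 breaks. The step drawn here, read from left to right, is a Curtius rearrangement.

The left side holds one molecule, an acyl azide. Its chain starts at a methyl ester group and runs through a methylene group to C3, which carries a hydrogen, an isopropyl group and the carbonyl carbon C7. Beyond C7 stand the three azide nitrogens in a row, N8, N9 and N5, with a formal positive charge on N9 and a formal negative charge on N5. The right side holds two molecules. One is an isocyanate, in which C3 is bonded to N8 in the place of C7. On the left side, N8 has C7 and N9 as its neighbours; on the right side, it has C3 and C7. C7-N8 rises to a double bond, and C7 has two neighbours on the right side, N8 and its oxygen, each joined to it by a double bond. The other molecule is dinitrogen, built from N9 and N5 and free of formal charge. N9-N5, drawn double on the left side, is triple in dinitrogen.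

Reaction energies are differences between the separate, relaxed molecules of the two sides; the geometries come from B3LYP-D3(BJ)/def2-SVP and stay the same at both levels; the energies are electronic, in the gas phase. From B3LYP-D3(BJ)/def2-SVP to B3LYP-D3(BJ)/def2-TZVP this step's reaction energy goes from -44.7 kcal/mol to -49.7 kcal/mol; the shift is -5.0 kcal/mol. Among the 224 steps counted for this class, shifts run from -5.4 kcal/mol to -4.5 kcal/mol in eight cases of ten, with a median of -4.8 kcal/mol; among those counted, this step lies inside that span. For a further step in this class, take 4.8 kcal/mol off its reaction energy at B3LYP-D3(BJ)/def2-SVP to estimate the one at B3LYP-D3(BJ)/def2-TZVP, with a margin of 0.6 kcal/mol, as far as that span reaches from the median; such a margin covers the move from one level to the other and says nothing of the error left at the second. This step by the rule: -44.7 kcal/mol less 4.8 kcal/mol comes to -49.5 kcal/mol; the calculation at B3LYP-D3(BJ)/def2-TZVP has -49.7 kcal/mol; the difference, 0.2 kcal/mol, is inside the margin.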